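`CN(C)C(=O)[C:6]1=[C:8](C)[O:4][C:10](=[O:3])[C:5]1=[O:2]`

Let me look at the ring. The reactant is a five-membered ring with one oxygen in it. C10 carries O3 as a carbonyl group and stands between O4 and C5. C5 carries O2 as a second carbonyl group and is joined to C6. C6 bears the dimethylamide group. C8 bears a methyl group, is double-bonded to C6 and is joined to O4.

Here is the step as drawn: `CN(C)C(=O)[C:6]1=[C:8](C)[O:4][C:10](=[O:3])[C:5]1=[O:2]>>CN(C)C(=O)[C:6]([C:8](C)=[O:4])=[C:5]=[O:2].[C-:10]#[O+:3]`. The step drawn here, read from left to right, is a loss of carbon monoxide from a furan-2,3-dione to an alpha-oxoketene.

I read the changes off the two sides. O4-C10 breaks. C10-C5 breaks. Both are lost in the same step. C10 leaves with O3 as carbon monoxide, and C10-O3 rises to a triple bond. O4-C8 rises to a double bond. C6-C8 drops to a single bond. C5-C6 rises to a double bond. C6 keeps the dimethylamide group. C8 keeps its methyl group. Neither product holds a ring.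

Now I write down what is open. How high is the saddle point of this step? Does that height stay one number, or does it shift with the kind of energy I quote? And where does the step end, measured from its start?

One convention comes first: barriers are counted from the reactant at its lowest located minimum; unless something else is named they are given in electronic energy, in the gas phase, at ωB97M-V/def2-TZVP//B3LYP-D3(BJ)/def2-SVP. On that footing the calculation finds a barrier in electronic energy above the reactant at its lowest located minimum at ωB97M-V/def2-TZVP//B3LYP-D3(BJ)/def2-SVP in the gas phase that comes to 29.6 kcal/mol. That is where I start.

Now I walk through the kinds of energy, one at a time. Zero-point energy is my first stop. Here I note a barrier in electronic energy with zero-point energy above the reactant at its lowest located minimum at ωB97M-V/def2-TZVP//B3LYP-D3(BJ)/def2-SVP in the gas phase that comes to 26.7 kcal/mol. Enthalpy comes next, and I write down a barrier in enthalpy above the reactant at its lowest located minimum at ωB97M-V/def2-TZVP//B3LYP-D3(BJ)/def2-SVP in the gas phase that comes to 27.4 kcal/mol.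

Free energy is the next stop. The free energy of activation is the gap in free energy between the saddle point and the reactant it starts from. For this step I have a barrier in free energy (harmonic, 1 atm) above the reactant at its lowest located minimum at ωB97M-V/def2-TZVP//B3LYP-D3(BJ)/def2-SVP in the gas phase that comes to 25.5 kcal/mol.

The treatment of the low modes is the next thing I change. With that change I note a barrier in free energy (low modes after Grimme, 1 atm) above the reactant at its lowest located minimum at ωB97M-V/def2-TZVP//B3LYP-D3(BJ)/def2-SVP in the gas phase that comes to 25.9 kcal/mol.

The standard state is my last change. I record a barrier in free energy (harmonic, 1 M) above the reactant at its lowest located minimum at ωB97M-V/def2-TZVP//B3LYP-D3(BJ)/def2-SVP in the gas phase that comes to 25.5 kcal/mol, and beside it a barrier in free energy (low modes after Grimme, 1 M) above the reactant at its lowest located minimum at ωB97M-V/def2-TZVP//B3LYP-D3(BJ)/def2-SVP in the gas phase that comes to 25.9 kcal/mol.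

Now I turn to where the step leads. The step shows a reaction energy in electronic energy between the minima at the two ends of the path at B3LYP-D3(BJ)/def2-SVP in the gas phase that comes to 19.9 kcal/mol. It also shows a reaction energy in electronic energy between the minima at the two ends of the path at ωB97M-V/def2-TZVP//B3LYP-D3(BJ)/def2-SVP in the gas phase that comes to 13.8 kcal/mol.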